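In `[CH:7]#[N+:1][S-:5].C/[CH:4]=[N:9]/c1ccc(Cl)cc1>>C[C@H:4]1[CH:7]=[N:1][S:5][N:9]1c1ccc(Cl)cc1` the bonds to be made are C7-C4 and S5-N9, and the bonds that give up order are C7-N1 and C4-N9. As drawn, from left to right, this step is a 1,3-dipolar cycloaddition of a nitrile sulfide to an imine. This way round is one of two ways in which these two partners could add; calculation alone does not settle which way such partners take in an experiment. One molecule is the nitrile sulfide, a chain of C7, N1 and S5 with one hydrogen on C7, a triple bond between C7 and N1, a formal positive charge on N1 and a formal negative charge on S5. The other molecule is the imine: C4 carries a methyl group and a hydrogen and is double-bonded to N9, and N9 carries a phenyl ring with a chlorine para to the nitrogen, the methyl group and the ring lying trans across the double bond as drawn. The product is a neutral five-membered ring, running C4, C7, N1, S5, N9, with one sulfur, two nitrogens and two carbons. In it C7-N1 is a double bond, and C4-N9 drops to a single bond. C4 bears the methyl group, a hydrogen, C7 and N9, and is a stereocentre drawn as one enantiomer. N9 has three single bonds, to C4, S5 and the aryl ring. A reaction energy is the difference between the separate, relaxed molecules of the two sides; the energies are electronic, in the gas phase; both levels are run on one set of geometries, from B3LYP-D3(BJ)/def2-SVP. This step's reaction energy is -28.1 kcal/mol at B3LYP-D3(BJ)/def2-SVP and -35.1 kcal/mol at ωB97M-V/def2-TZVP: the reaction energy shifts by -7.0 kcal/mol. In this class, with 69 steps counted, the shift has a median of -5.4 kcal/mol, eight of ten from -6.8 kcal/mol to -4.4 kcal/mol; this step, not one of those counted, lies under that span. With a further step of this class in hand, take 5.4 kcal/mol off the value at B3LYP-D3(BJ)/def2-SVP, and the result estimates its reaction energy at ωB97M-V/def2-TZVP, usually to within 1.4 kcal/mol, as far as that span reaches from the median; what the margin covers is the shift's spread among the counted steps, not the error of either level. This step by the rule: -28.1 kcal/mol less 5.4 kcal/mol comes to -33.5 kcal/mol; the value computed at ωB97M-V/def2-TZVP is -35.1 kcal/mol, 1.6 kcal/mol away, outside the margin.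

How often such an estimate holds was counted on some computed cases of the class; for further cases it may hold less often.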